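Bonds to make and break in `CC[CH2:9][c:2]1[n:3][o:8][c:5](=O)[o:1]1>>CC[CH2:9][N:3]=[C:2]=[O:1].O=[C:5]=[O:8]`: C9-N3 has to form, and C9-C2, N3-O8 and C5-O1 have to break. That makes one new bond and three lost ones.

The step drawn here, read from left to right, is a loss of carbon dioxide from a dioxazolone to an isocyanate (the Lossen type).

The reactant is a five-membered ring. Going round it from the carbon that carries the chain: C2, N3, O8, C5, O1, and back to C2. C2 holds the propyl chain through its methylene carbon C9, and C5 holds an exocyclic oxygen as a carbonyl group. Now atom by atom. N3 starts out bonded to C2 and O8 and ends bonded to C2 and C9, so the chain carbon has to migrate from C2 onto N3. C2 keeps N3 and O1 and ends as the central carbon of `CC[CH2:9][N:3]=[C:2]=[O:1]`. C5 leaves with O8 and the exocyclic oxygen as `O=[C:5]=[O:8]`. The two ring bonds that have to break, N3-O8 and C5-O1, flank O8-C5, and cutting both frees that carbon dioxide unit. As drawn, C2-O1 rises to a double bond, and O8-C5 rises to a double bond.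

For everything from here on, energies are given in electronic energy at B3LYP-D3(BJ)/def2-SVP in the gas phase, unless something else is named, and a barrier is counted from the minimum at the reactant end of the path. Also, the bond orders are of Wiberg's kind, in the IAO basis and the charges are IAO charges.

Look at C5-O1 and N3-O8 on the climb: at 24% of the stretch of the path in which the bonds change the electronic energy at B3LYP-D3(BJ)/def2-SVP in the gas phase is 32.2 kcal/mol above the minimum at the reactant end of the path, with C9-N3 at 2.31 Å (bond order 0.05), C9-C2 at 1.53 Å (0.93), N3-O8 at 1.71 Å (0.65), C5-O1 at 1.96 Å (0.38).

Where does the transition state lie? The transition state comes at 39% of the stretch of the path in which the bonds change. The climb to it comes out as a 38.5 kcal/mol barrier in electronic energy above the minimum at the reactant end of the path at B3LYP-D3(BJ)/def2-SVP in the gas phase, next to a 42.2 kcal/mol barrier in electronic energy above the minimum at the reactant end of the path at ωB97M-V/def2-TZVP//B3LYP-D3(BJ)/def2-SVP in the gas phase.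

How far have the forming and breaking bonds come there? The four forming and breaking bonds have made 46% of their change in bond order at the transition state, on average: by that measure (under 40% early, over 60% late) it is central; where it lies on the way, in per cent of the stretch, is another measure. Which has moved further there, C5-O1 or C9-N3? At the transition state, C9-N3 is less advanced than C5-O1. And N3-O8 against C9-C2? At the transition state, N3-O8 is further along than C9-C2.

Do the bonds change together or one after the other? Along the path C9-N3 lags behind C5-O1, and along the path C9-C2 lags behind N3-O8. Along the path the bonds change in one stage. Bond by bond, on the ring side, C5-O1 reaches half of its change at 18% of the stretch of the path in which the bonds change, and N3-O8 reaches half of its change at 32% of that stretch. On the side of the chain carbon, C9-C2 reaches half of its change at 60% of that stretch, and C9-N3 reaches half of its change at 66% of that stretch.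

Now C9, between C2 and N3: at 76% of the stretch of the path in which the bonds change the electronic energy at B3LYP-D3(BJ)/def2-SVP in the gas phase is 11.7 kcal/mol above the minimum at the reactant end of the path, with C9-N3 at 1.81 Å (bond order 0.63), C9-C2 at 1.88 Å (0.27), N3-O8 at 2.50 Å (0.01), C5-O1 at 2.52 Å (0.02).

The point at 76% of that stretch is not the path's end: its energy stands 56.4 kcal/mol above the minimum at the product end of the path. The whole step has a reaction energy of -44.7 kcal/mol in electronic energy between the minima at the two ends of the path at B3LYP-D3(BJ)/def2-SVP in the gas phase.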